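You asked which bonds change as this ruthenium pincer complex meets its ketone partner: `CC(C)Sc1sc([C:4](C)=[O:5])c(-c2ccc(Cl)cc2)c1C#N.[RuH2:1]<-1<-2(<-[C-]#[O+])<-[P](C)(CC[NH:6]2CC[P]1(C)C)C>>CC(C)Sc1sc([C@H:4](C)[O-:5])c(-c2ccc(Cl)cc2)c1C#N.[RuH+:1]<-1<-2(<-[NH:6](CC[P]1(C)C)CC[P]2(C)C)<-[C-]#[O+]`. By the drawing, C4-H1 forms while Ru1-H1 breaks. In kind, the step is a hydride transfer from ruthenium to a carbonyl carbon, which gives an ion pair. An arrow in the drawing is a bond whose two electrons come from the ligand. The origin of both energies and geometries is OrbMol v2, a neural network potential. The ligands of Ru1 at the start include carbon monoxide and an amine pincer with two dimethylphosphino arms, and Ru1 carries H1 along with a second hydride. At the start the two molecules make up one complex. This is a single step of the cycle, from a complex taken as formed. The hydride goes to C4, the ketone carbon, which sits on a thiophene ring that also carries a nitrile, a chlorophenyl group and an isopropylthio group.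

The forecaster saw the structures, the type of step, the method and a remark on the start, but no number. The forecaster judged the metal electron-rich, reasoning that the amine and the small phosphine arms offset the pull of carbon monoxide. It assumed that H1 sat opposite the other hydride and reasoned that this partner left Ru1-H1 weak and H1 ready to leave. It judged the ketone a good acceptor, with the nitrile on the thiophene ring drawing electrons away, and reckoned that sulfur donation and the twist of the aryl neighbour took back only a little of this. It named charge separation in the gas phase as the main cost, and reasoned that H6 on N6 held O5 ever more firmly as negative charge built on oxygen, which gave the top much of that help. It expected part of this gain to be spent already, as the start probably held the same contact, and it counted the pyramidalising of C4 and the conjugation lost from the ring as further costs. It therefore expected a modest barrier, an ion pair uphill or near level, and a top somewhat early to central, with the new bond to H1 well short of complete.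

OrbMol v2 imitates ωB97M-V/def2-TZVPD; a small network trained at that level on similar steps corrected its electronic energies. Zero-point energy is left out of the electronic energies, while a hydrogen moves in this step. Counting starts at the starting form, with gas-phase electronic energy. The step climbs over an activation barrier of 6.3 kcal/mol. The barrier starts from a single arrangement and conformer of the partners, and a lower one is not ruled out. The end minus the start is 0.4 kcal/mol, too little to call one the lower. For the barrier the guess was 7.0 kcal/mol, 0.7 kcal/mol too high.

Now the geometry. C4-H1 is 1.64 Å at the top, and Ru1-H1 is 1.79 Å at the top. On C4-H1 at the transition state the forecaster offered 1.60 Å, which is 0.04 Å too short. The guess of 1.85 Å for Ru1-H1 at the saddle point came out 0.06 Å too long. At the top O5···H6 measures 1.75 Å, and at the top N6-H6 is 1.03 Å. At the top the angle N6-H6-O5 comes to 162°, and at the top the angle Ru1-H1-C4 comes to 148°. At the top O5-C4 measures 1.26 Å, and at the top Ru1-N6 reads 2.18 Å. No bond lengths are given for the start and the end, as too few were checked. H6 stays on N6, and at the end it holds O5 in an ion pair, and its own move was not followed. The drawing omits it, but at the end H1 is still held by Ru1 as well.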